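Which groups sit on the reacting atoms of `C[CH:8]=O.N[C:3](N)=[N:7]O>>C[C:8](=O)[N:7](O)[CH:3](N)N`? The aldehyde `C[CH:8]=O` has a methyl group on its carbonyl carbon C8, which also bears the oxygen and the hydrogen H8. In the second molecule, `N[C:3](N)=[N:7]O`, two amino groups stand on C3, C3 is doubly bonded to N7, and N7 carries a hydroxyl group. Both molecules are neutral as drawn.

The steps classed with this one are steps that start from two molecules, taken from a public data set and computed anew; they share one pattern of bonds with it: a carbon-hydrogen bond forms, a carbon-nitrogen bond forms, a carbon-hydrogen bond breaks and a carbon-nitrogen double bond becomes a single bond. For the class it counts which bonds change and which of them share an atom, nothing else in the molecules; no member has more than 9 non-hydrogen atoms.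

Which atom takes up the hydrogen, and from where? H8 starts on C8: the C8-H8 bond breaks and the new bond H8-C3 forms, on the carbon that carries the two amino groups.

What does C8 receive in exchange? Its new partner is N7, the nitrogen with the hydroxyl group: the bond C8-N7 forms, and C3-N7 drops to a single bond.

How are the reacting atoms linked at the saddle point? There C8, H8, C3 and N7 form a ring of four atoms.

What is new in the product `C[C:8](=O)[N:7](O)[CH:3](N)N`? It is an amide: N7, with its hydroxyl group, is now the amide nitrogen on C8, and C3 is a carbon with four single bonds, one of them to the former H8.

B3LYP-D3(BJ)/def2-SVP for energies, geometries and harmonic frequencies alike, ideal gases at 298.15 K and 1 atm each; in this class two molecules meet at the saddle point, and barriers count from the separated molecules. Three terms lead from the electronic barrier to the free energy of activation: zero-point energy, thermal enthalpy, and minus the temperature times the entropy, each as a change. The electronic barrier of this step, 42.0 kcal/mol, becomes 55.0 kcal/mol in free energy: the correction amounts to +13.0 kcal/mol. At the saddle point the two partners travel and tumble as one body; the free motion that is lost shows in the entropy term, +14.4 kcal/mol by itself. 31 steps counted for the class: a median correction of +11.3 kcal/mol, four in five between +10.3 kcal/mol and +13.1 kcal/mol; this step's correction lies inside that range. An estimate for a further step of the class: its electronic barrier and 11.3 kcal/mol on top, give or take 1.8 kcal/mol; at least four counted steps in five bear that out. 42.0 kcal/mol plus 11.3 kcal/mol makes 53.3 kcal/mol; computed: 55.0 kcal/mol; the gap, 1.7 kcal/mol, lies inside the margin.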